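This case opens at the reactant end of the path, where two separate molecules stand and each bond is as drawn. In `CC/[CH:7]=[N+:6](/C)[O-:8]`, C7 carries an ethyl group and a hydrogen and is doubly bonded to N6; N6 bears a methyl group and a formal positive charge, and O8, singly bonded to N6, bears a formal negative charge. In `O=[N+]([O-])[CH:5]=[CH2:9]`, C5 carries a nitro group and a hydrogen, and it is doubly bonded to C9, a methylene end. The whole step is drawn as `CC/[CH:7]=[N+:6](/C)[O-:8].O=[N+]([O-])[CH:5]=[CH2:9]>>CC[C@H:7]1[N:6](C)[O:8][C@H:5]([N+](=O)[O-])[CH2:9]1`. The step drawn here, read from left to right, is a 1,3-dipolar cycloaddition of a nitrone to an alkene.

Setting the two sides of the drawing against each other, two bonds form: C7-C9 and O8-C5. C7-N6 drops to a single bond, and C9-C5 drops to a single bond. The new ring in `CC[C@@H:7]1[CH2:9][C@@H:5]([N+](=O)[O-])[O:8][N:6]1C` has five members, C7, N6, O8, C5 and C9, with the ethyl group on C7, the methyl group on N6 and the nitro group on C5. N6-O8 is drawn single on both sides. The drawing names these bonds and stops there.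

What it leaves open is a matter for the calculation, and the conventions come in here. Here the level is B3LYP-D3(BJ)/def2-SVP in the gas phase, energies are told in electronic energy and a barrier is measured from the complex of the two partners, save where something else is named. The bond orders are of Wiberg's kind, in the IAO basis.

The atoms to look at are C7 and C9 on one side, O8 and C5 on the other: in the calculation, the point at 2% of the stretch of the path in which the bonds change has an electronic energy at B3LYP-D3(BJ)/def2-SVP in the gas phase of 4.4 kcal/mol above the complex of the two partners, with 2.64 Å for C7-C9 (bond order 0.09), 2.59 Å for O8-C5 (0.07).

Where on the path does the transition state lie? The transition state is reached at 42% of the stretch of the path in which the bonds change. Is that transition state early or late? Early or late is judged here by the bond orders: on average the two forming bonds have come 36% of their way at the transition state (early under 40%, late over 60%), which makes it early; the place on the way, in per cent of the stretch, is a second measure. How high is it? The calculation arrives at a barrier that comes to 11.1 kcal/mol in electronic energy above the complex of the two partners at B3LYP-D3(BJ)/def2-SVP in the gas phase. Beside it stands a barrier that comes to 15.2 kcal/mol in electronic energy above the complex of the two partners at ωB97M-V/def2-TZVP//B3LYP-D3(BJ)/def2-SVP in the gas phase.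

Do C7-C9 and O8-C5 change together or one after the other? Along the path O8-C5 lags behind C7-C9. In figures, C7-C9 reaches half of its change at 44% of the stretch of the path in which the bonds change, and O8-C5 reaches half of its change at 68% of that stretch.

Then C7-C9 and O8-C5 are the bonds to look at again: the point at 51% of the stretch of the path in which the bonds change has an electronic energy at B3LYP-D3(BJ)/def2-SVP in the gas phase of 9.8 kcal/mol above the complex of the two partners, with 1.89 Å for C7-C9 (bond order 0.63), 2.18 Å for O8-C5 (0.35).

From the point at 51% of that stretch the energy has 33.8 kcal/mol yet to fall to the minimum at the product end of the path. For the step as drawn, the calculation gives a reaction energy of -24.0 kcal/mol in electronic energy between the minima at the two ends of the path at B3LYP-D3(BJ)/def2-SVP in the gas phase.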